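Which bonds change, and between which named atoms, when the alcohol `N#Cc1cccc([CH2:5][OH:9])c1` and the imine `C/[CH:3]=[N:1]/C` react as drawn? The alcohol's carbon C5 stands directly on an aromatic ring and bears O9, H5 and one further hydrogen, while O9 bears H9. The same ring carries a cyano group in the meta position to C5. The imine's carbon C3 bears a methyl group and one hydrogen, its nitrogen N1 bears a methyl group, and a double bond joins C3 to N1. With labels on the reacting atoms, the reaction as drawn is `N#Cc1cccc([CH2:5][OH:9])c1.C/[CH:3]=[N:1]/C>>N#Cc1cccc([CH:5]=[O:9])c1.C[CH2:3][NH:1]C`. As drawn, from left to right, this step is an uncatalysed transfer of two hydrogens from an alcohol to an imine.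

The reacting atoms form one adjacent pair in each molecule: C5 and O9 in the alcohol, C3 and N1 in the imine. The alcohol gives up two hydrogens, one from each atom of its pair: H5-C5 breaks and O9-H9 breaks. The imine takes up both, again one on each atom of its pair: H5-C3 forms and H9-N1 forms. H5 therefore passes from carbon to carbon, and H9 passes from oxygen to nitrogen. Between the same atoms, two further bonds change their order: C5-O9 rises to a double bond, and C3-N1 drops to a single bond. The list of changes holds no carbon-carbon bond, and the aromatic ring, the cyano group and both methyl groups appear unchanged on the two sides.

New in the aldehyde `N#Cc1cccc([CH:5]=[O:9])c1` is the double bond C5-O9; C5 now bears the ring, O9 and its remaining hydrogen, and O9 bears no hydrogen. New in the amine `C[CH2:3][NH:1]C` are the former H5 on C3 and the former H9 on N1, so that C3 now bears two hydrogens and N1 bears one.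

Both barriers count from the separated molecules, at B3LYP-D3(BJ)/def2-SVP in the gas phase, with geometries and harmonic frequencies of that level; in this class two molecules meet at the saddle point. Added here is the change in zero-point energy, the energy that a molecule's vibrations keep even at absolute zero. A correction of -1.6 kcal/mol leads from 15.7 kcal/mol in electronic energy to 14.1 kcal/mol with zero-point energy. 76 reactions of the class are counted: their median correction is -1.3 kcal/mol, and four of five run from -2.0 kcal/mol to -0.7 kcal/mol. A margin of 0.7 kcal/mol around the electronic barrier less 1.3 kcal/mol took in at least four in five of these reactions: keep it for a further reaction. Here: 14.4 kcal/mol with the median correction, 14.1 kcal/mol by the calculation: 0.3 kcal/mol apart, inside the margin. With the geometries unchanged, a better level, ωB97M-V/def2-TZVP, gives this step an electronic barrier of 26.0 kcal/mol.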